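The question: in the step `C[O:2][C@H:4](O)[CH:3]=[C:9](O)O>>C[O:2][C:9](O)(O)/[CH:3]=[CH:4]/O`, which bonds change, and how high is the barrier to that change?

In the reactant, C4 carries a methoxy group through O2, a hydroxy group and one hydrogen, and it is a stereocentre; its neighbour C3 carries one hydrogen and is doubly bonded to C9, which carries two hydroxy groups. This step is classed by the bonds that change in it: a carbon-oxygen bond forms, a carbon-oxygen bond breaks, a carbon-carbon single bond becomes a double bond and a carbon-carbon double bond becomes a single bond; the other members are steps that start from one molecule, taken from two public data sets and computed anew, that share this pattern. Of a structure only the changing bonds, and which of them have an atom in common, decide on membership; 10 non-hydrogen atoms is the largest member's size.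

The reactant is an open chain of three carbons, C4, C3 and C9, and O2 links C4 to a methyl group. C4 and C9 each hold two oxygens. The C4-O2 bond breaks and the C9-O2 bond forms, which carries the methoxy group from one end of the chain to the other. C9-C3 drops to a single bond and C4-C3 rises to a double bond. At the saddle point, O2, C4, C3 and C9 form a ring of four atoms. What is new in the product `C[O:2][C:9](O)(O)/[CH:3]=[CH:4]/O` is a carbon, C9, that bears the methoxy group and two hydroxy groups on single bonds, and a trans double bond from C3 to C4, where C4 now bears one hydroxy group and one hydrogen and is a stereocentre no more.

Barriers from the minimum at the reactant end of the path, in electronic energy, in the gas phase, on geometries optimised at B3LYP-D3(BJ)/def2-SVP. 49.3 kcal/mol at B3LYP/def2-SVP, 47.6 kcal/mol at B3LYP-D3(BJ)/def2-SVP: this step's barrier moves by -1.7 kcal/mol between the two. Its class, 302 steps computed alike, has a median of -0.4 kcal/mol for that change, with eight of ten from -1.1 kcal/mol to +0.2 kcal/mol: this step lies under the lower end of that span. A small median move, -0.4 kcal/mol: the allowance is what to mind; the barrier at B3LYP-D3(BJ)/def2-SVP of a next step computed alike is estimated by its barrier at B3LYP/def2-SVP with the class's median added, give or take 0.7 kcal/mol: in the class itself that held for eight of ten or more of the steps. Taken as it is, this step's barrier at B3LYP/def2-SVP misses the one at B3LYP-D3(BJ)/def2-SVP by 1.7 kcal/mol; adding the median gives 48.9 kcal/mol and leaves 1.3 kcal/mol: outside the allowance. This step is itself among the 302 steps counted.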